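Notes to self on the fragmentation of `C/C=[N+:9](/N)[C:3](=[CH2:8])[CH2-:7]`. One bond has to go: N9-C3 breaks. No new bond forms between heavy atoms. As drawn, C3 carries the methylene group C8 through a double bond and the anionic methylene C7 through a single bond, and it hangs on the cationic nitrogen N9. In the products C3 is the middle carbon of `[CH2:8]=[C:3]=[CH2:7]`, so C7-C3 rises to a double bond, and the formal charges on N9 and C7 are both gone. N9 leaves with the rest of its skeleton as `C/C=[N:9]/N`. The whole step written out is `C/C=[N+:9](/N)[C:3](=[CH2:8])[CH2-:7]>>[CH2:8]=[C:3]=[CH2:7].C/C=[N:9]/N`.

One reactant molecule, two product molecules, one bond cleaved. That is all the drawing tells me. The saddle point and the minima on both sides of it were optimised once, and the other levels are single points on those structures. On conventions: the level is B3LYP-D3(BJ)/def2-SVP in the gas phase and the energies are given in electronic energy, unless something else is named; a barrier is counted from the minimum at the reactant end of the path.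

The open questions are these. How high is the climb to the saddle point for letting go of N9-C3? How much does that number move when the level is swapped while the structures stay as they are? Which way does it move at each level?

Shifts come ahead of the absolute values. Taking away the dispersion correction and keeping the basis set comes up as the opening comparison: set against B3LYP-D3(BJ)/def2-SVP, B3LYP/def2-SVP//B3LYP-D3(BJ)/def2-SVP moves the barrier, counted from the minimum at the reactant end of the path, by 0.5 kcal/mol, which counts as about the same, both in electronic energy in the gas phase. Then the change to the other functional with the other basis set: set against B3LYP-D3(BJ)/def2-SVP, ωB97M-V/def2-TZVP//B3LYP-D3(BJ)/def2-SVP moves the barrier, counted from the minimum at the reactant end of the path, by 0.1 kcal/mol, which counts as about the same, both in electronic energy in the gas phase.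

Now the barriers themselves, in the same order of levels. For the geometry's own level the calculation gives a 3.4 kcal/mol barrier in electronic energy above the minimum at the reactant end of the path at B3LYP-D3(BJ)/def2-SVP in the gas phase. Next to it the calculation puts a 2.9 kcal/mol barrier in electronic energy above the minimum at the reactant end of the path at B3LYP/def2-SVP//B3LYP-D3(BJ)/def2-SVP in the gas phase. The third entry from the calculation is a 3.4 kcal/mol barrier in electronic energy above the minimum at the reactant end of the path at ωB97M-V/def2-TZVP//B3LYP-D3(BJ)/def2-SVP in the gas phase.

The reaction energies get their own paragraph, again level by level. The calculation gives a reaction energy in electronic energy between the minima at the two ends of the path at B3LYP-D3(BJ)/def2-SVP in the gas phase that comes to -25.2 kcal/mol. The second level yields a reaction energy in electronic energy between the minima at the two ends of the path at B3LYP/def2-SVP//B3LYP-D3(BJ)/def2-SVP in the gas phase that comes to -29.1 kcal/mol. The third level yields a reaction energy in electronic energy between the minima at the two ends of the path at ωB97M-V/def2-TZVP//B3LYP-D3(BJ)/def2-SVP in the gas phase that comes to -28.2 kcal/mol.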